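Notes to self on the methoxy shift with fragmentation. What the forecaster could see: the drawn structures, the list of bonds that change, the level and the medium. What it could not see: any energy, any length, any bond order from the calculation.

The reaction as drawn is `[H]/N=[C:1](C)\[C:5](O)=[C:2](\C)[O:4]C>>[H]/N=[C:1](/C)[O:4]C.C[C:2]#[C:5]O`. The reactant `[H]/N=[C:1](C)\[C:5](O)=[C:2](\C)[O:4]C` carries the imine carbon C1 on C5, and C5 bears the hydroxyl group. C2 bears a methyl group and the methoxy oxygen O4. On going to `[H]/N=[C:1](/C)[O:4]C` and `C[C:2]#[C:5]O`, C1-O4 forms, C5-C1 breaks and C2-O4 breaks. The carbon-carbon double bond of the enol ether is drawn as a triple bond in the alkynol. The reacting atoms C1, C5, C2 and O4 make up a ring of four atoms at the transition state.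

Now the forecaster's line of thought. The forecaster pictured the step as a shift of the methoxy group across a four-membered array, all bonds changing at once. It reasoned that such a shift is forbidden by orbital symmetry, so the barrier should be very high. The forecaster thought the substituents would give no help to the four-centre array. It assumed the products would lie well above the conjugated reactant, and it expected that cost to come on top of the barrier. On the same ground the forecaster concluded that the transition state should look like the products, that is, late. For the geometry, the forecaster pictured the ring as close to symmetric about the migrating oxygen, so the forming and the breaking bond to O4 should be stretched to roughly the same extent.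

On to the optimised saddle point, geometry before energy. For the bond that forms, the structure has C1-O4 measuring 1.58 Å at the transition state, against C1-O4 measuring 1.34 Å at the product end of the path. The blind forecast of 1.92 Å for C1-O4 at the transition state is 0.34 Å longer than the calculated value. The other bond to oxygen starts with C2-O4 measuring 1.36 Å at the reactant end of the path and shows C2-O4 measuring 2.07 Å at the transition state. As to that distance, the forecast of 1.86 Å for C2-O4 is 0.21 Å shorter than the calculated value. For completeness, the carbon-carbon bond that breaks goes from C5-C1 measuring 1.49 Å at the reactant end of the path to C5-C1 measuring 1.62 Å at the transition state.

How high is the climb? Convention for these notes: energies are given in electronic energy at ωB97M-V/def2-TZVP//B3LYP-D3(BJ)/def2-SVP in the gas phase, unless something else is named, and a barrier is counted from the minimum at the reactant end of the path. With the other functional on the same geometries I get a 91.0 kcal/mol barrier in electronic energy above the minimum at the reactant end of the path at M06-2X/def2-TZVP//B3LYP-D3(BJ)/def2-SVP in the gas phase. The reference value is an 87.8 kcal/mol barrier in electronic energy above the minimum at the reactant end of the path at ωB97M-V/def2-TZVP//B3LYP-D3(BJ)/def2-SVP in the gas phase. The blind forecast of 62.0 kcal/mol for the barrier in electronic energy above the minimum at the reactant end of the path at ωB97M-V/def2-TZVP//B3LYP-D3(BJ)/def2-SVP in the gas phase lies 25.8 kcal/mol under the calculated value.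

Last question: where on the path does the saddle point sit? A definition is needed here: the bond orders are of Wiberg's kind, in the IAO basis and the charges are IAO charges, at B3LYP-D3(BJ)/def2-SVP. Bond by bond, C1-O4 has covered 61% of the way to its product bond order at the transition state, and C2-O4 has covered 72% of the way to its product bond order. For the carbon-carbon bond, C5-C1 has covered 31% of the way to its product bond order. Over the set, the three forming and breaking bonds have made 55% of their change in bond order on average. On the position itself, the blind forecast that the transition state would be late does not hold: this is a central transition state.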